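In `O=c1o[c:6](C(F)(F)F)[cH:2][cH:8][cH:4]1.CC(=O)[C:3]#[CH:9]>>CC(=O)[C:3]1=[CH:9][C@H:4]2C(=O)O[C@:6]1(C(F)(F)F)[CH:2]=[CH:8]2`, the bonds to be made are C4-C9 and C6-C3, and no bond has to be broken. The step drawn here, read from left to right, is a Diels-Alder reaction of a 2-pyrone with an alkyne.

What are the two molecules? The pyrone is `O=c1[cH:4][cH:8][cH:2][c:6](C(F)(F)F)o1`, a six-membered ring of five carbons and one oxygen. Its carbonyl carbon, which has no label, stands between the ring oxygen and C4. On its other side the ring oxygen is bonded to C6, which bears the trifluoromethyl group. The ring continues from C6 through C2 and C8 to C4, and each of these last three carbons bears one hydrogen. The alkyne is `[CH:9]#[C:3]C(C)=O`. Its terminal carbon C9 bears a hydrogen, and its inner carbon C3 bears the acetyl group.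

Which atoms meet? The two ends of the carbon chain C6, C2, C8, C4 are the pyrone's reacting atoms, and the two alkyne carbons are the partners' reacting atoms. C4, next to the carbonyl carbon, bonds to the hydrogen-bearing C9. C6, with its trifluoromethyl group and ring oxygen, bonds to C3, with its acetyl group.

What becomes of the bonds already present? C2-C6 drops to a single bond, and C4-C8 drops to a single bond. C8-C2 rises to a double bond. C9-C3 changes from a triple bond to a double bond.

What is new in the product, `CC(=O)[C:3]1=[CH:9][C@@H:4]2[CH:8]=[CH:2][C@@:6]1(C(F)(F)F)OC2=O`? A new six-membered carbon ring runs through C4, C9, C3, C6, C2 and C8. The carbonyl carbon and the ring oxygen remain in place as a bridge from C4 to C6, and each of these two atoms now has four single bonds.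

In this class two molecules meet at the saddle point; level, geometries and harmonic frequencies: B3LYP-D3(BJ)/def2-SVP, gas phase; both barriers count from the separated molecules. Vibrations keep half a quantum each even at absolute zero: the zero-point energy; its change on the way to the saddle point goes into the barrier. The barrier goes from 15.0 kcal/mol in electronic energy to 15.7 kcal/mol with zero-point energy: by +0.7 kcal/mol. In the 157 reactions counted for this class the median correction is +0.7 kcal/mol, four in five from +0.5 kcal/mol to +1.0 kcal/mol. Among these reactions a correction of +0.7 kcal/mol brought the electronic barrier to the one with zero-point energy, within a margin of 0.3 kcal/mol, in at least four cases in five. Here: 15.7 kcal/mol by the sum, 15.7 kcal/mol by the calculation: 0.0 kcal/mol apart, inside the margin.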